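`Fc1ccc([C@H:6]2[CH2:8][C:1](C(F)(F)F)=[N:3]2)cc1`

C8-C6 is the one bond that has to break in `Fc1ccc([C@H:6]2[CH2:8][C:1](C(F)(F)F)=[N:3]2)cc1>>Fc1ccc(/[CH:6]=[N:3]\[C:1](C(F)(F)F)=[CH2:8])cc1`, and no new bond has to be made between atoms that start apart. The other changes lie in the bonds around it, as drawn. C1-N3 drops to a single bond. C8-C1 rises to a double bond. N3-C6 rises to a double bond.

The reactant `Fc1ccc([C@H:6]2[CH2:8][C:1](C(F)(F)F)=[N:3]2)cc1` holds a four-membered ring. In it, C6 is joined to C8 and to N3, and C8 is joined to C1, which carries the double bond to N3. C6 bears a hydrogen and the fluorophenyl group, C1 bears the trifluoromethyl group, and C8 is a methylene. Neither group has a bond that changes as drawn. The product `[CH2:8]=[C:1](/[N:3]=[CH:6]\c1ccc(F)cc1)C(F)(F)F` is an open chain in which N3 stands between C6 and C1, and C8 has become a methylene end on C1. As drawn, from left to right, this step is a four-electron ring opening of a 1-azetine.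

Two conventions apply to the energies and bond orders along the way. The level is B3LYP-D3(BJ)/def2-SVP in the gas phase and the energies are given in electronic energy, unless something else is named; a barrier is counted from the minimum at the reactant end of the path. The bond orders are of Wiberg's kind, in the IAO basis and the charges are IAO charges.

Where do C8 and C6 stand near the start of the stretch, and what is the energy there? At 3% of the stretch of the path in which the bonds change the electronic energy at B3LYP-D3(BJ)/def2-SVP in the gas phase is 12.1 kcal/mol above the minimum at the reactant end of the path, with C8-C6 at 1.74 Å (bond order 0.91).

The ring has to pass a transition state on its way to the open chain. How high does that transition state lie? The calculation finds a barrier in electronic energy above the minimum at the reactant end of the path at B3LYP-D3(BJ)/def2-SVP in the gas phase that comes to 33.7 kcal/mol. Beside it stands a barrier in electronic energy above the minimum at the reactant end of the path at ωB97M-V/def2-TZVP//B3LYP-D3(BJ)/def2-SVP in the gas phase that comes to 39.2 kcal/mol.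

Where does the transition state lie? The transition state comes at 43% of the stretch of the path in which the bonds change.

How long is C8-C6 at the top of the climb, and what bond order does it keep there? At 43% of the stretch of the path in which the bonds change the electronic energy at B3LYP-D3(BJ)/def2-SVP in the gas phase is 33.7 kcal/mol above the minimum at the reactant end of the path, with C8-C6 at 2.16 Å (bond order 0.52).

How far has the bond change come at the transition state? Judged by how far the bond change has come at the transition state, 47% (under 40% early, over 60% late), the transition state is central; the per cent of the stretch says where it lies on the way, which is another measure.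

At what point does C8-C6 reach the midpoint of its own change? C8-C6 reaches half of its change at 45% of the stretch of the path in which the bonds change. The path has a single stage.

Beyond the transition state, C8-C6 is the bond to look at again: at 75% of the stretch of the path in which the bonds change the electronic energy at B3LYP-D3(BJ)/def2-SVP in the gas phase is 19.3 kcal/mol above the minimum at the reactant end of the path, with C8-C6 at 2.44 Å (bond order 0.16). At 75% of that stretch the path is not yet at its end: the energy there lies 29.2 kcal/mol above the minimum at the product end of the path. For the whole step, the calculation has a reaction energy in electronic energy between the minima at the two ends of the path at B3LYP-D3(BJ)/def2-SVP in the gas phase that comes to -9.9 kcal/mol.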